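The step as drawn is `CCO/[C:7]([CH3:3])=[CH:8]/[C:1](C)=[O:6]>>CCO[C:7](=[CH2:3])/[CH:8]=[C:1](/C)[OH:6]`. The step drawn here, read from left to right, is a [1,5] sigmatropic shift of hydrogen from a methyl group, cis to the carbonyl group, to the oxygen of an enone or enal, giving a dienol.

Which groups sit on or next to the reacting atoms? In this one molecule, C7 bears an ethoxy group and the methyl group C3, one hydrogen of which is H3. A double bond joins C7 to C8, and C8 carries one hydrogen. C8 is bonded to the carbonyl carbon C1, which bears a methyl group and the oxygen O6.

Which bonds change? H3-C3 breaks and H3-O6 forms. Along the chain between them, C3-C7 rises to a double bond, C7-C8 drops to a single bond, C8-C1 rises to a double bond and C1-O6 drops to a single bond.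

What is new in the product? C3 is a methylene end on C7, and O6 bears the former H3 as the hydroxyl group on C1.

In the steps of this class one molecule passes through the saddle point; either barrier is a height above the reactant at its lowest located minimum; energies, harmonic frequencies and geometries are from B3LYP-D3(BJ)/def2-SVP, the gas ideal, 1 atm, 298.15 K. To reach a free energy of activation the electronic barrier is corrected for zero-point energy, for thermal enthalpy and, through minus the temperature times its change, for entropy. The electronic barrier of this step, 28.0 kcal/mol, becomes 26.7 kcal/mol in free energy: the correction amounts to -1.3 kcal/mol. With 225 of the class's steps counted the median correction is -1.6 kcal/mol; four in five range from -2.0 kcal/mol to -1.2 kcal/mol; the step told here lies inside that range. An estimate for a further step of the class: its electronic barrier with 1.6 kcal/mol taken off, give or take 0.4 kcal/mol; at least four counted steps in five bear that out. For this step the median correction gives 26.4 kcal/mol, the computed barrier 26.7 kcal/mol: a gap of 0.3 kcal/mol, inside the margin.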